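Notes to self on `FC(F)(F)[C:4]([CH:3]=[CH2:2])=[CH2:6].O=C1NC(=O)[CH:1]=[CH:7]1>>O=C1NC(=O)[C@H:1]2[CH2:6][C:4](C(F)(F)F)=[CH:3][CH2:2][C@@H:7]12`. Start with what sits where. In the diene `FC(F)(F)[C:4]([CH:3]=[CH2:2])=[CH2:6]` the trifluoromethyl group is on C4, an inner carbon; C3 carries one hydrogen, and C2 and C6 are the two methylene ends. In the other partner, `O=C1NC(=O)[CH:1]=[CH:7]1`, C1 and C7 are joined by the double bond of a five-membered ring, and each of them has a carbonyl group next to it; the two carbonyl groups are bridged by the nitrogen with its hydrogen.

Bond bookkeeping from the drawings. C2-C7 forms and C6-C1 forms. C2-C3 drops to a single bond, C4-C6 drops to a single bond, and C7-C1 drops to a single bond. C3-C4 rises to a double bond. The trifluoromethyl group therefore ends up on the double bond of the product `O=C1NC(=O)[C@@H]2CC=C(C(F)(F)F)C[C@H]12`. At the saddle point the reacting atoms form a ring of six atoms, and the approach treated here is the exo one.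

The saddle point and the minima on both sides were optimised at B3LYP-D3(BJ)/def2-SVP in the gas phase; the other levels are single points on those geometries. Convention for everything below: energies are given in electronic energy at B3LYP-D3(BJ)/def2-SVP in the gas phase, unless something else is named, and a barrier is counted from the separated molecules.

Questions to keep in mind. How high is the barrier at the level of the geometries? By how much does the number differ once the dispersion term is left out, and once the energy is taken at ωB97X-D/def2-TZVP?

Shifts before absolute values. On the dispersion term: at B3LYP-D3(BJ)/def2-SVP, in electronic energy, the D3(BJ) dispersion term lowers the barrier, counted from the separated molecules, by 9.8 kcal/mol. For the second change of level, set against B3LYP-D3(BJ)/def2-SVP, ωB97X-D/def2-TZVP//B3LYP-D3(BJ)/def2-SVP raises the barrier, counted from the separated molecules, by 7.3 kcal/mol, both in electronic energy in the gas phase.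

Now the barriers themselves, all three side by side: on the geometries optimised at B3LYP-D3(BJ)/def2-SVP, the saddle point's and those of the minima on both sides, the barrier in electronic energy above the separated molecules in the gas phase comes to 7.4 kcal/mol at B3LYP-D3(BJ)/def2-SVP, 17.2 kcal/mol at B3LYP/def2-SVP and 14.7 kcal/mol at ωB97X-D/def2-TZVP.

Reaction energies, kept apart from the barriers. The geometry's own level has a reaction energy in electronic energy between the separate, relaxed molecules of the two sides at B3LYP-D3(BJ)/def2-SVP in the gas phase that comes to -50.8 kcal/mol. The next set of single points gives a reaction energy in electronic energy between the separate, relaxed molecules of the two sides at B3LYP/def2-SVP//B3LYP-D3(BJ)/def2-SVP in the gas phase that comes to -42.9 kcal/mol. The remaining set of single points yields a reaction energy in electronic energy between the separate, relaxed molecules of the two sides at ωB97X-D/def2-TZVP//B3LYP-D3(BJ)/def2-SVP in the gas phase that comes to -51.6 kcal/mol.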